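A forecaster of this step saw the structures, the bonds that change, the level of theory, the medium and what was asked; it saw no number of the calculation. The step as drawn is `CC(C)(C)O[C:1]1=[C:6](C#N)[C@H:7]2O[C@@H:3]1[CH:9]=[CH:8]2>>CC(C)(C)O[c:1]1[c:6](C#N)[cH:7]o[cH:3]1.[CH:8]#[CH:9]`. As drawn, from left to right, this step is a retro-Diels-Alder loss of an alkyne from a 7-oxanorbornadiene to a furan. The reactant is a bicycle with two bridgehead carbons, C3 and C7. Three bridges join them: a single oxygen atom; C1 and C6, linked by a double bond; and C8 and C9, also linked by a double bond. C1 bears the tert-butoxy group and C6 bears the cyano group. The bonds that break are C7-C8 and C3-C9, and each ties a bridgehead to the C8 and C9 bridge. Once both are gone, C8 and C9 leave as an alkyne. The five-membered ring of C1, C6, C7, the oxygen and C3 remains as the furan, and it carries both substituents.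

The forecaster reasoned that both bridge bonds should stretch in parallel as the pi system of the new furan began to delocalize. The forecaster assumed that the tert-butoxy group would act as a pi donor and the cyano group as a pi acceptor. It reasoned that the two groups would polarize the double bond between C1 and C6 and take no direct part in the breaking bonds. The acceptor was thought to draw electron density away from C7 and to make the bond from C7 to the bridge more reluctant to release. The forecaster concluded that C3-C9 would be somewhat shorter than C7-C8 at the transition state. Both bonds should lie in the range of partly broken carbon-carbon sigma bonds. The forecaster reasoned that formation of the furan and opening of the bicycle would favour the products, and that the transition state should not be late. The forecaster pictured bonds stretched past their equilibrium length with the alkyne not yet formed. The forecaster concluded that the transition state would be central. The forecaster expected the barrier to lie below that of all-carbon analogues, since it judged the furan only weakly aromatic, but that reason is mistaken: it is the gain of aromaticity, not its weakness, that lowers such a barrier.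

The computed structures begin with C7-C8 at 1.55 Å at the reactant end of the path and C3-C9 at 1.54 Å. The optimised saddle point has C7-C8 at 2.15 Å at the transition state. The forecast of 2.22 Å for C7-C8 is 0.07 Å longer than the calculated value and counts as a hit. The other bridge bond comes to C3-C9 at 2.25 Å. The forecast of 2.15 Å for C3-C9 is 0.10 Å shorter than the calculated value and counts as a hit. Side by side, C3-C9 at the transition state, 2.25 Å, is longer than C7-C8, 2.15 Å. The forecast that C3-C9 would be the shorter of the two does not hold.

Beyond the lengths stands the bonding: charges are IAO charges and bond orders are Wiberg bond orders in the IAO basis, at B3LYP-D3(BJ)/def2-SVP. For the two bridge bonds, the bond order of C7-C8 at the transition state, 0.38, and that of C3-C9, 0.34, are about the same. Across the ring that becomes the furan, the calculation has C7-C6 with a bond order of 1.24 at the transition state, C1-C3 with a bond order of 1.27 and C6-C1 with a bond order of 1.33. The departing pair of carbons has C9-C8 with a bond order of 2.52. On that pair the calculation places C8 with a charge of -0.15 e at the reactant end of the path and C8 with a charge of -0.22 e at the transition state. Its neighbour carries C9 with a charge of -0.16 e at the reactant end of the path and C9 with a charge of -0.21 e at the transition state.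

How far has each breaking bond come? C7-C8 has made 61% of its change in bond order, and C3-C9 has made 66% of its change in bond order. The two breaking bonds have made 63% of their change in bond order on average. The blind forecast that the transition state would be central does not hold: the saddle point is late.

The energies remain. The path has a single stage. Unless something else is named, an energy here is an electronic energy at ωB97M-V/def2-TZVP on geometries from B3LYP-D3(BJ)/def2-SVP in the gas phase, and a barrier is counted from the minimum at the reactant end of the path. For the step as drawn, the calculation gives a 21.3 kcal/mol reaction energy in electronic energy between the minima at the two ends of the path at ωB97M-V/def2-TZVP//B3LYP-D3(BJ)/def2-SVP in the gas phase. The forecast that the products would be favoured does not hold in electronic energy at this level. The climb comes out as a barrier of 48.3 kcal/mol in electronic energy above the minimum at the reactant end of the path at ωB97M-V/def2-TZVP//B3LYP-D3(BJ)/def2-SVP in the gas phase. The blind forecast of 27.0 kcal/mol for the barrier in electronic energy above the minimum at the reactant end of the path at ωB97M-V/def2-TZVP//B3LYP-D3(BJ)/def2-SVP in the gas phase lies 21.3 kcal/mol under the calculated value.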